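`[CH2:5]=[N+:2]=[N-:1].c1coc(C[C:9]#[CH:7])n1>>c1coc(C[C:9]2=[CH:7][N:1]=[N:2][CH2:5]2)n1`

`C[CH:5]=[N+:2]=[N-:1].c1coc(C[C:9]#[CH:7])n1>>C[C@@H:5]1[N:2]=[N:1][CH:7]=[C:9]1Cc1ncco1`

The two reactions shown share their class: either one, taken from left to right as drawn, is a 1,3-dipolar cycloaddition of a diazo compound to an alkyne.

The single change between the two structures is the group on C5: the hydrogen member carries a hydrogen atom there, the methyl member a methyl group. The left-hand side of each reaction holds two separate molecules, a diazo compound and an alkyne. In the diazo compound, C5 is double-bonded to N2, which bears a formal positive charge and is double-bonded to N1, which bears a formal negative charge. In the alkyne, the terminal carbon C7 is triple-bonded to C9, and a methylene link joins C9 to an oxazole ring. The right-hand side holds one molecule, with a new five-membered ring of C5, N2, N1, C7 and C9. Two bonds form, C5-C9 and N1-C7. C5-N2 drops to a single bond, and C9-C7 drops from a triple to a double bond. The formal charges on N2 and N1 are gone. The methyl group stands directly on an atom whose bonds change: on the left-hand side this atom is the diazo carbon, and on the right-hand side it is the ring carbon between N2 and C9.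

Which member has the lower, that is the more negative, reaction energy is said only for differences above 1.0 kcal/mol; the four numbers rest on the structures optimised at B3LYP-D3(BJ)/def2-SVP; right-hand side less left-hand side, taken between the separate, relaxed molecules of the two sides: that is either member's reaction energy; the four reaction energies are electronic energies, computed for the gas phase. At B3LYP-D3(BJ)/def2-SVP the reaction energy of the hydrogen member is -56.7 kcal/mol and that of the methyl member -58.5 kcal/mol; the two differ by 1.8 kcal/mol, with the methyl member the lower. At ωB97M-V/def2-TZVP, -57.9 kcal/mol is computed as the reaction energy of the hydrogen member, -60.4 kcal/mol as that of the methyl member: a difference of 2.5 kcal/mol, and the methyl member lies lower. The difference, the methyl member's reaction energy less the hydrogen member's, is what a formal exchange would cost or give: the methyl member's reaction forwards together with the hydrogen member's backwards. On going from B3LYP-D3(BJ)/def2-SVP to ωB97M-V/def2-TZVP the reaction energy of the hydrogen member shifts by -1.2 kcal/mol, the one of the methyl member by -1.9 kcal/mol; with its sign, the difference is -1.8 kcal/mol before and -2.5 kcal/mol after the change, 0.7 kcal/mol apart. The count for this class covers 329 pairs built from 315 reactions: by size, reaction energies shift by 2.5 kcal/mol in the median and differences change by 0.5 kcal/mol; eight in ten differences change by no more than 1.6 kcal/mol; a lower member is named at B3LYP-D3(BJ)/def2-SVP in 261 pairs; at ωB97M-V/def2-TZVP that member stays lower in 236, gives way in 6, and the call is too close in 19; this pair is part of that count. For a pair of the class that was not counted, take the difference at ωB97M-V/def2-TZVP to be its value at B3LYP-D3(BJ)/def2-SVP: within 1.6 kcal/mol of that value eight times out of ten; the ranking is kept in 236 of 261 ranked pairs; for a single reaction energy the median shift is 2.5 kcal/mol, two times the difference's 0.5 kcal/mol or more; the counts compare one setting with the other and give no verdict on either level. For this pair the rule is off by 0.7 kcal/mol, a miss within the 1.6 kcal/mol that covers eight pairs in ten; and the methyl member keeps the lower reaction energy from B3LYP-D3(BJ)/def2-SVP to ωB97M-V/def2-TZVP.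

How often such an estimate holds was counted on some computed cases of the class; for further cases it may hold less often.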